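Student: How close can a forecast made from the structures alone come to the barrier and the transition state of this step?

Tutor: Begin with what the forecaster could see, and what not. It had two things in view, the drawn structures and the list of the bonds that change, and it had no number of the calculation: no energy, no length, no bond order. So let us look at the same drawing. The reaction as drawn is `CC(C)(C)O[C:2]1=[C:7](Cl)[CH2:3][S:1](=O)(=O)[CH2:5]1>>CC(C)(C)O[C:2]([C:7](Cl)=[CH2:3])=[CH2:5].O=[S:1]=O`.

Take the left side. Five atoms close the ring: S1, C3, C7, C2 and C5. Sulfur carries two oxygens and is bonded to the two methylene carbons, C3 and C5. The ring double bond joins C2 and C7. C7 carries the chlorine, and C2 carries the tert-butoxy group through its oxygen. Now take the right side. Sulfur dioxide stands alone, and the four carbons form an open chain with a double bond at each end. Both substituents stay on their carbons. C3-S1 breaks and C5-S1 breaks. C3-C7 rises to a double bond, C2-C5 rises to a double bond, and C7-C2 drops to a single bond.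

The step drawn here, read from left to right, is a cheletropic loss of sulfur dioxide from a 3-sulfolene to a diene.

Here is how the forecaster went on from that drawing. The forecaster reasoned that two sigma bonds must stretch before the diene and the free sulfur dioxide could pay anything back. The forecaster thought that the tert-butoxy group on C2 would be a strong donor. The forecaster reasoned that C3 would take on some positive character as C3-S1 stretched. That charge should pass through C7 to C2, where the oxygen lone pair would stabilise it. Sulfur should meanwhile collect negative charge. The forecaster expected this donation to lower the barrier somewhat compared with an unsubstituted ring. The forecaster also expected C3-S1 to stretch beyond C5-S1 at the transition state. The forecaster pictured each bond stretching from its length in the sulfone, and it guessed one length for each along with one figure for the barrier. The forecaster judged both bonds to be partly broken and the diene partly flattened, and it concluded that the transition state would be central.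

Now for the calculation, one item at a time, beginning with the energy. What follows is free energy (low modes after Grimme, 1 atm) at ωB97M-V/def2-TZVP on geometries from B3LYP-D3(BJ)/def2-SVP in the gas phase wherever nothing else is named, with each barrier counted from the reactant at its lowest located minimum.

For this ring the calculation gives a barrier in free energy (low modes after Grimme, 1 atm) above the reactant at its lowest located minimum at ωB97M-V/def2-TZVP//B3LYP-D3(BJ)/def2-SVP in the gas phase that comes to 32.4 kcal/mol. The blind forecast of 31.0 kcal/mol for the barrier in free energy (low modes after Grimme, 1 atm) above the reactant at its lowest located minimum at ωB97M-V/def2-TZVP//B3LYP-D3(BJ)/def2-SVP in the gas phase was 1.4 kcal/mol too low, which counts as a hit. The overall balance between the two sides is a -0.4 kcal/mol reaction energy in free energy (low modes after Grimme, 1 atm) between the separate, relaxed molecules of the two sides at ωB97M-V/def2-TZVP//B3LYP-D3(BJ)/def2-SVP in the gas phase.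

Next, the geometry. Sulfur is bonded to its two carbons by C3-S1 at 1.84 Å at the reactant end of the path and C5-S1 at 1.83 Å. Turning to the top of the climb, the optimised structure has C3-S1 at 2.41 Å at the transition state. The forecast of 2.45 Å for C3-S1 was 0.04 Å too long, which counts as a hit. The second carbon-sulfur bond stands as C5-S1 at 2.07 Å. The forecast of 2.25 Å for C5-S1 was 0.18 Å too long.

Lengths are one measure, and a second one comes next. The bond orders are of Wiberg's kind, in the IAO basis and the charges are IAO charges, at B3LYP-D3(BJ)/def2-SVP. The computed structure has C3-S1 with a bond order of 0.31 at the transition state and C5-S1 with a bond order of 0.51. Along the carbon skeleton it has C3-C7 with a bond order of 1.40, C2-C5 with a bond order of 1.19 and C7-C2 with a bond order of 1.36. C3-S1 has made 59% of its change in bond order, and C5-S1 has made 35% of its change in bond order. At the transition state, C3-S1 is further along than C5-S1. The path runs in one stage. The two breaking bonds have made 47% of their change in bond order on average at the transition state. The blind forecast that the transition state would be central holds: the saddle point is central.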